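I start with the drawing. `CC[C:2]#[N+:3][N-:4]C.C1CC1[C:6]#[CH:9]>>CC[c:2]1[n:3][n:4](C)[cH:9][c:6]1C1CC1` is the cyclopropyl member, and I read the other five against this frame. C2 carries an ethyl group. N4 carries a methyl group. N3 stands between them and bears the positive charge, while N4 bears the negative one. On the alkyne, C9 carries a hydrogen and C6 carries the group that varies.

What must happen? Two bonds form: C2-C6 and N4-C9. The product has a ring of five atoms: C2, N3, N4, C9 and C6. The triple bonds of both partners are gone in the drawn product. All six members share this frame.

Now what differs. The group on C6 is the one change, and it sits directly on a reacting atom. I sort by the atom bonded to C6. In the ethoxy member, `[CH:9]#[C:6]OCC`, that atom is oxygen. In the methylthio member, `[CH:9]#[C:6]SC`, it is sulfur. In the other four it is carbon. I split those four again. The methoxymethyl and hydroxymethyl members carry an oxygen on the carbon bonded to C6. The ethyl and cyclopropyl members hold only carbon and hydrogen in the group, as an open chain in one and a ring of three carbons in the other.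

That gives me three groups and two open questions. How high is each barrier? Which other quantity moves along with it?

Before any energy, one convention: unless something else is named, barriers are counted from the separated molecules and given in electronic energy, in the gas phase, at ωB97M-V/def2-TZVP//B3LYP-D3(BJ)/def2-SVP. I take the two groups of carbon and hydrogen alone: the highest barriers in electronic energy above the separated molecules at ωB97M-V/def2-TZVP//B3LYP-D3(BJ)/def2-SVP in the gas phase in the series are about the same: 8.6 kcal/mol for the ethyl member and 8.4 kcal/mol for the cyclopropyl member. Now the pair with the oxygen one carbon out: the barrier in electronic energy above the separated molecules at ωB97M-V/def2-TZVP//B3LYP-D3(BJ)/def2-SVP in the gas phase for the methoxymethyl member, 5.0 kcal/mol, and that for the hydroxymethyl member, 5.9 kcal/mol, are about the same. For the ethoxy member the calculation has a barrier of 7.1 kcal/mol in electronic energy above the separated molecules at ωB97M-V/def2-TZVP//B3LYP-D3(BJ)/def2-SVP in the gas phase for the ethoxy member. The methylthio member comes with a barrier of 4.3 kcal/mol in electronic energy above the separated molecules at ωB97M-V/def2-TZVP//B3LYP-D3(BJ)/def2-SVP in the gas phase for the methylthio member. Across all six I note a range of 4.3 kcal/mol between the lowest and the highest value of the barrier in electronic energy above the separated molecules at ωB97M-V/def2-TZVP//B3LYP-D3(BJ)/def2-SVP in the gas phase in the series.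

Where on the path does the saddle point stand, and which of the two new bonds has come further? I fix the scheme for that: the bond orders are of Wiberg's kind, in the IAO basis, at B3LYP-D3(BJ)/def2-SVP. I commit to the position: the transition state is early in all six members. Take the ethoxy member. On average the two forming bonds stand at 15% of their change in bond order at the transition state of the ethoxy member. In that same structure, at the transition state of the ethoxy member, C2-C6 and N4-C9 are about equally far along. I note a synchronicity of 0.87 at the transition state of the ethoxy member and move on.

Now the distances, one bond at a time. I begin with the new bond at C9 and line the members up in rising order of the length of N4-C9 at the transition state: the methylthio member, 2.34 Å; the hydroxymethyl member, 2.38 Å, and the methoxymethyl member, 2.40 Å, and the cyclopropyl member, 2.41 Å, and the ethyl member, 2.41 Å, about the same; the ethoxy member, 2.56 Å. Does the N4-C9 distance go along with the barrier?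

Among the six members, in six of the eight pairs that differ in both, the lower barrier in electronic energy above the separated molecules at ωB97M-V/def2-TZVP//B3LYP-D3(BJ)/def2-SVP in the gas phase goes with the shorter N4-C9 distance at the transition state, in the other two with the longer; in four further pairs the barrier differs though that distance does not.

Next comes C2-C6. I read C2-C6 measuring 2.35 Å at the transition state of the cyclopropyl member, C2-C6 measuring 2.29 Å at the transition state of the ethoxy member and C2-C6 measuring 2.38 Å at the transition state of the methoxymethyl member. Beside them stand C2-C6 measuring 2.39 Å at the transition state of the hydroxymethyl member, C2-C6 measuring 2.43 Å at the transition state of the methylthio member and C2-C6 measuring 2.36 Å at the transition state of the ethyl member. Does the C2-C6 distance at the transition state go along with the barrier?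

Among the six members, in seven of the nine pairs that differ in both, the lower barrier in electronic energy above the separated molecules at ωB97M-V/def2-TZVP//B3LYP-D3(BJ)/def2-SVP in the gas phase goes with the longer C2-C6 distance at the transition state, in the other two with the shorter; in three further pairs the barrier differs though that distance does not.

One quantity remains: the energy of the whole step, from the two partners to the product. I go through my groups again. The calculation puts the cyclopropyl member at a reaction energy of -111.6 kcal/mol in electronic energy between the separate, relaxed molecules of the two sides at ωB97M-V/def2-TZVP//B3LYP-D3(BJ)/def2-SVP in the gas phase for the cyclopropyl member. Its partner in the sorting, the ethyl member, has a reaction energy of -110.9 kcal/mol in electronic energy between the separate, relaxed molecules of the two sides at ωB97M-V/def2-TZVP//B3LYP-D3(BJ)/def2-SVP in the gas phase for the ethyl member. For the methoxymethyl member I write down a reaction energy of -114.6 kcal/mol in electronic energy between the separate, relaxed molecules of the two sides at ωB97M-V/def2-TZVP//B3LYP-D3(BJ)/def2-SVP in the gas phase for the methoxymethyl member. The hydroxymethyl member stands at a reaction energy of -114.5 kcal/mol in electronic energy between the separate, relaxed molecules of the two sides at ωB97M-V/def2-TZVP//B3LYP-D3(BJ)/def2-SVP in the gas phase for the hydroxymethyl member. The ethoxy member shows a reaction energy of -115.5 kcal/mol in electronic energy between the separate, relaxed molecules of the two sides at ωB97M-V/def2-TZVP//B3LYP-D3(BJ)/def2-SVP in the gas phase for the ethoxy member. The methylthio member shows a reaction energy of -113.9 kcal/mol in electronic energy between the separate, relaxed molecules of the two sides at ωB97M-V/def2-TZVP//B3LYP-D3(BJ)/def2-SVP in the gas phase for the methylthio member. Does the reaction energy go along with the barrier here?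

Among the six members, in eight of the nine pairs that differ in both, the lower barrier in electronic energy above the separated molecules at ωB97M-V/def2-TZVP//B3LYP-D3(BJ)/def2-SVP in the gas phase goes with the lower reaction energy between the separate, relaxed molecules of the two sides, in the other one with the higher; in three further pairs the barrier differs though the reaction energy does not.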